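Let us put the bromo member on the board: `Br[C:9]([CH:2]=[CH2:1])=[CH2:6].CC(=O)OC[CH:3]=[O:5]>>CC(=O)OC[C@H:3]1[CH2:6][C:9](Br)=[CH:2][CH2:1][O:5]1`. The aldehyde `CC(=O)OC[CH:3]=[O:5]` brings its carbon C3 and its oxygen O5, and the diene `[CH2:1]=[CH:2][C:9](=[CH2:6])Br` brings its two ends, C6 and C1. We see bromine on C9, and C9 is bonded to C6 and to C2. The methoxy member has the diene `[CH2:1]=[CH:2][C:9](=[CH2:6])OC`, with the methoxy group on C9 in place of the bromine, and the aldehyde stays as it was. Two bonds form, C6-C3 and C1-O5, and the product ring has six atoms. C9 forms neither of these new bonds, and the group we have changed sits next to C6, one of the atoms that must bond.

From these structures one would expect the diene to supply electrons and the aldehyde to accept them. The forecaster reasoned that the oxygen on C9 would feed its lone pair towards C6 and help C6 attack C3. The forecaster thought the bromine would be a weak lone-pair donor and would lower the diene's donor ability. The forecaster concluded that the methoxy diene should show the lower barrier and put a figure on the gap.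

Now the two barriers. Unless something else is named, barriers are counted from the separated molecules and given in electronic energy, in the gas phase, at ωB97M-V/def2-TZVP//B3LYP-D3(BJ)/def2-SVP. The blind forecast that the methoxy member would have the lower barrier holds: the barrier in electronic energy above the separated molecules at ωB97M-V/def2-TZVP//B3LYP-D3(BJ)/def2-SVP in the gas phase for the bromo member, 22.9 kcal/mol, is higher than that for the methoxy member, 21.1 kcal/mol. On the gap itself, the barrier in electronic energy above the separated molecules at ωB97M-V/def2-TZVP//B3LYP-D3(BJ)/def2-SVP in the gas phase of the methoxy member lies 1.8 kcal/mol below that of the bromo member. The blind forecast of 5.0 kcal/mol for the gap by which the methoxy member would lie below the other, both barriers taken in electronic energy above the separated molecules at ωB97M-V/def2-TZVP//B3LYP-D3(BJ)/def2-SVP in the gas phase, came out 3.2 kcal/mol too large. One more pair of barriers belongs on the board. The barrier in electronic energy above the separated molecules at B3LYP-D3(BJ)/def2-SVP in the gas phase for the methoxy member, 13.7 kcal/mol, is lower than that for the bromo member, 17.0 kcal/mol.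

What do we find at the two transition states? The charges are IAO charges and the bond orders are of Wiberg's kind, in the IAO basis, at B3LYP-D3(BJ)/def2-SVP. We stay beside the changed group and ask about C6-C3. The share of its change in bond order that C6-C3 has made at the transition state of the methoxy member, 53%, is larger than that at the transition state of the bromo member, 47%. Then we go round the ring to the other new bond, C1-O5. The share of its change in bond order that C1-O5 has made at the transition state of the methoxy member, 23%, is smaller than that at the transition state of the bromo member, 35%. Within the methoxy member, C6-C3 is further along than C1-O5 at the transition state of the methoxy member. We can also place each member on its path. For the one, the transition state of the bromo member is central. For the other, the transition state of the methoxy member is early.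

Where does each step end? The bromo member comes to a reaction energy of -29.3 kcal/mol in electronic energy between the separate, relaxed molecules of the two sides at ωB97M-V/def2-TZVP//B3LYP-D3(BJ)/def2-SVP in the gas phase for the bromo member. The methoxy member comes to a reaction energy of -28.3 kcal/mol in electronic energy between the separate, relaxed molecules of the two sides at ωB97M-V/def2-TZVP//B3LYP-D3(BJ)/def2-SVP in the gas phase for the methoxy member.

We turn to the charges on the reacting atoms. The two members are about the same in the charge on C1 and the charge on C3, all at the transition state. The carbonyl oxygen O5 comes next. The charge on O5 at the transition state of the methoxy member, -0.51 e, is more negative than that at the transition state of the bromo member, -0.45 e. Does the charge on O5 at the transition state go along with the barrier in this pair?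

In this pair the lower barrier in electronic energy above the separated molecules at ωB97M-V/def2-TZVP//B3LYP-D3(BJ)/def2-SVP in the gas phase goes with the more negative charge on O5 at the transition state.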